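`FC(F)(F)[C:1]#[N+:5][N-:6]c1ccccc1.[CH2:3]=[O:2]`

Take the bonds that have to be made and broken among C1, O2, C3, N5 and N6, and read them off the reaction as drawn: `FC(F)(F)[C:1]#[N+:5][N-:6]c1ccccc1.[CH2:3]=[O:2]>>FC(F)(F)[C:1]1=[N:5][N:6](c2ccccc2)[CH2:3][O:2]1`. As drawn, from left to right, this step is a 1,3-dipolar cycloaddition of a nitrile imine to a carbonyl group.

What do you have on the left? Two molecules. One partner is `FC(F)(F)[C:1]#[N+:5][N-:6]c1ccccc1`. Walk along it from the left and you meet a trifluoromethyl group, then C1, then N5, then N6, then a phenyl ring. C1 is joined to N5 by a triple bond, N5 carries a formal positive charge, and N6 carries a formal negative charge. The other partner is `[CH2:3]=[O:2]`, in which C3 is joined to O2 by a double bond and carries two hydrogens.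

What has to be made? Two new bonds: C1-O2 forms, and N6-C3 forms. You can see the pairing at once: C1 and N6 are the two ends of the three-atom chain, and O2 and C3 are the two ends of the carbonyl group. C1 goes to O2, and N6 goes to C3.

And what has to be given up? Look closely here, since no atom leaves and no bond on the left vanishes outright. C1-N5 drops to a double bond. O2-C3 drops to a single bond. N5-N6 is drawn as a single bond on both sides of the arrow. The formal charges on N5 and N6 are gone on the right.

What do you get? The product is `FC(F)(F)[C:1]1=[N:5][N:6](c2ccccc2)[CH2:3][O:2]1`, a five-membered ring that runs from C1 to N5, N6, C3, O2 and back to C1.

Now ask what sits at the reacting atoms. C1 carries the trifluoromethyl group, so three fluorines stand on the carbon next to it. N6 carries the phenyl ring. N5 is joined to C1 and N6 and to nothing else. C3 has its two hydrogens, and O2 has C3 as its one neighbour on the left. Of the five reacting atoms, then, two carry a group other than hydrogen: C1 and N6.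

At the saddle point these five reacting atoms form a ring of five atoms, and the calculation follows the path from there down to both ends. How far have C1-O2 and N6-C3 come at that point?

How far a bond has come means the share that it has made of its change in Wiberg bond order between the path's two ends; energies are electronic, at B3LYP-D3(BJ)/def2-SVP, in the gas phase, counted from the complex of the two partners. 8.2 kcal/mol up to the saddle point, -50.2 kcal/mol from end to end of the path. The saddle point has C1-O2 at 2.07 Å (bond order 0.24) and N6-C3 at 2.21 Å (bond order 0.28). 26%: so far, on the mean, the two forming bonds have come at the saddle point; over 54 steps of the class, computed alike, the median is 26%, and the middle eight tenths run from 25% to 29%: this step lies at that median. Up to a reaction energy of -42.9 kcal/mol, their median, these steps make up the more downhill half, with saddle points at a median of 26%; the other half at 27%: within a point of each other: in this class the two halves do not part; this step is of the more downhill half. Its class beside two others computed alike, in the order of their median reaction energies; each gives that median and the median of how far the bonds have come at the saddle points: this step's class, 54 steps: -42.9 kcal/mol, 26%; a 1,3-dipolar cycloaddition of a nitrone to a thiocarbonyl group, 32 steps: -15.2 kcal/mol, 34%; a [1,5]-sigmatropic shift of a silyl group around a cyclopentadiene ring, 218 steps: +1.8 kcal/mol, 51%. Within 3 points of the median of this step's class: there lie eight of ten or more of its steps, and so much a next step of the class has to allow for.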